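What can be read off the drawing before any energy is asked for? The 2-furyl member is `Br/[CH:9]=[CH:4]/[CH:5]=[CH2:8].c1coc(C[CH:2]=[O:6])c1>>Br[C@@H:9]1[CH:4]=[CH:5][CH2:8][O:6][C@@H:2]1Cc1ccco1`. The dimethylcarbamoyl member keeps the same diene, `[CH2:8]=[CH:5]/[CH:4]=[CH:9]/Br`, and takes `CN(C)C(=O)C[CH:2]=[O:6]` as its aldehyde. In both, bromine stands on C9 and C8 is a methylene end. C2 is the aldehyde carbon and O6 its oxygen. C9-C2 forms, C8-O6 forms, and a six-membered ring closes. C2-O6, C4-C9 and C5-C8 drop to single bonds and C4-C5 rises to a double bond.

The varied group stands on none of these atoms: it hangs on the methylene bonded to C2, one atom removed from the reacting carbon. Does a change at that distance reach the barrier at all? The forecaster reasoned that neither group was conjugated with the reacting carbonyl. It thought the dimethylcarbamoyl group would pull density away from C2 through the methylene. The forecaster argued that the aldehyde carbon would then accept C9 better. It expected the 2-furyl ring to do little for the carbonyl. The forecaster concluded that the dimethylcarbamoyl member would have the lower barrier, and it expected the methylene to damp the gap between the two.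

What follows is electronic energy at ωB97M-V/def2-TZVP on geometries from B3LYP-D3(BJ)/def2-SVP in the gas phase, with each barrier counted from the separated molecules, wherever nothing else is named. The members are compared by their endo transition states, and the exo ones are left out. On the direction, the blind forecast that the dimethylcarbamoyl member would have the lower barrier does not hold: the barrier in electronic energy above the separated molecules at ωB97M-V/def2-TZVP//B3LYP-D3(BJ)/def2-SVP in the gas phase for the 2-furyl member, 23.1 kcal/mol, is lower than that for the dimethylcarbamoyl member, 25.1 kcal/mol. The blind forecast of 1.5 kcal/mol for the gap by which the dimethylcarbamoyl member would lie below the other, both barriers taken in electronic energy above the separated molecules at ωB97M-V/def2-TZVP//B3LYP-D3(BJ)/def2-SVP in the gas phase, came out 3.5 kcal/mol too large. From one member to the other, the barrier in electronic energy above the separated molecules at ωB97M-V/def2-TZVP//B3LYP-D3(BJ)/def2-SVP in the gas phase of the 2-furyl member lies 2.0 kcal/mol below that of the dimethylcarbamoyl member.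

What has to be known next is what each saddle point looks like. By bond order is meant the Wiberg bond order in the IAO basis, by charge the IAO charge, at B3LYP-D3(BJ)/def2-SVP. The varied group stands on the methylene next to C2. The bond to ask about is C9-C2, then C8-O6. The charges worth checking are those on C9, C8, C2 and O6, the atoms that take up the new bonds. The two members are about the same in the C9-C2 distance, the C8-O6 distance, the charge on C9, the charge on C8, the charge on C2 and the charge on O6, all at the transition state.

Two questions remain on the step itself: where each transition state stands on the path, and where the step ends. As for the path, the transition state is central in both members. And the end of the step? The reaction energy in electronic energy between the separate, relaxed molecules of the two sides at ωB97M-V/def2-TZVP//B3LYP-D3(BJ)/def2-SVP in the gas phase for the dimethylcarbamoyl member, -31.7 kcal/mol, and that for the 2-furyl member, -31.4 kcal/mol, are about the same.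

Last, how far does the effect hang on the level used for the energies? The barrier in electronic energy above the separated molecules at B3LYP-D3(BJ)/def2-SVP in the gas phase for the dimethylcarbamoyl member, 19.5 kcal/mol, is higher than that for the 2-furyl member, 17.4 kcal/mol.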